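I look at what is drawn: `CC1(C)OCC[C@]1(CCc1ccccc1)[OH:1].Cn1cc[n+:2]([C:3](C)=O)c1.CC(C)C(=O)[O-:9]>>CC1(C)OCC[C@]1(CCc1ccccc1)[O:1][C:3](C)=O.CC(C)C(=O)[OH:9].Cn1cc[n:2]c1`. The substrate is built on a five-membered ring with one ring oxygen. O1 is the hydroxyl oxygen on a ring carbon, and that carbon also bears a phenylethyl chain. H1 sits on O1. The neighbouring ring carbon carries two methyl groups. C3 is the carbonyl carbon of the acetyl group, and it is bonded to N2 of the positively charged ring. O9 is the oxygen of the isobutyrate that bears the negative charge. Now the right side. O1-C3 is a new bond, and H1-O9 is a new bond. C3-N2 is lost, and O1-H1 is lost. N2 sits in a neutral ring in the product. In kind, the step is an acyl transfer from an acyl imidazolium ion to an alcohol, with a carboxylate taking the proton.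

What can be reasoned from these structures? The forecaster had the drawings, the bonds that change, the method and the questions, and no number. The forecaster pictured O9 pulling H1 from O1 as O1 closed on C3. It reasoned that ion pairing in the gas phase would lower the energy of the reactants and that the transition state would have to give part of that up. The forecaster judged the acetyl methylimidazolium a very strong acylating agent because its leaving group would depart as a neutral, stable heterocycle. It thought the main penalty would come at O1, on a fully substituted ring carbon beside the gem-dimethyl carbon. From these points the forecaster guessed a figure for the barrier. The forecaster expected O1-C3 to be long at the transition state because the oxygen would be only partly bonded there. It expected C3-N2 to stretch only moderately, with expulsion of the leaving group coming behind the energy maximum.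

The source of the energies and coordinates is OrbMol v2 (a neural network potential). The potential imitates ωB97M-V with def2-TZVPD. Every electronic energy carries a correction from a small network taught on like steps at the potential's target DFT level. Now the calculation: the measure is gas-phase electronic energy, from the minimum on the reactant side; at the start of the path the molecules form a single complex.

I commit to the height of the step. The calculation arrives at an 18.1 kcal/mol barrier. The blind guess of 14.0 kcal/mol for the barrier came out 4.1 kcal/mol too low. Only one starting conformer and arrangement of the partners was followed.

I note the energy of the step as drawn, a -23.3 kcal/mol reaction energy from start to end of the path, with the products still together as one complex.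

Next I need the bonds. GFN2-xTB yielded the bond orders, of Wiberg's kind. I begin with the proton. The bond it leaves shows O1-H1 at 0.99 Å at the start of the path and O1-H1 at 1.36 Å at the transition state. The bond it makes shows H1-O9 of length 1.01 Å at the end of the path and H1-O9 at 1.10 Å in the transition state. The saddle point has O1-H1 with a bond order of 0.24 and H1-O9 with a bond order of 0.58.

I move on to the acetyl carbon. The saddle point has O1-C3 with a bond order of 0.42 and C3-N2 with a bond order of 0.82. The new bond to the substrate shows O1-C3 measuring 1.34 Å at the product end of the path and O1-C3 at 1.87 Å in the transition state. The guess of 1.75 Å for O1-C3 lay 0.12 Å too short.

One bond remains, the one to the ring nitrogen. It shows C3-N2 at 1.45 Å at the reactant end and C3-N2 at 1.51 Å at the saddle. The forecast of 1.62 Å for C3-N2 ended up 0.11 Å too long. The electronic energies contain no zero-point energy, and a hydrogen moves in this step. A hydrogen bond that is not drawn joins the former H1 to N2 at the end. The path ends with the imidazole off the carbon, and a shallow adduct in between cannot be ruled out at the reference level.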